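`FC(F)(F)c1ccc([N:1]=[N+:6]=[N-:7])cc1.N#C[CH:8]=[CH2:5]`

Let us start with the ring of five atoms in which the bonds change at the saddle point: N1, N6 and N7 from the azide, C5 and C8 from the alkene. On the board the azide is `FC(F)(F)c1ccc([N:1]=[N+:6]=[N-:7])cc1`, its N1 bonded to the ring that carries the trifluoromethyl group. The alkene is `N#C[CH:8]=[CH2:5]`, where C8 bears the cyano group and C5 is the methylene end. Two new bonds are needed: N1-C5 forms, and N7-C8 forms. C5-C8 drops to a single bond, and N1-N6 drops to a single bond. What we draw on the right is `N#C[C@H:8]1[N:7]=[N:6][N:1](c2ccc(C(F)(F)F)cc2)[CH2:5]1`, with N1 still on the aryl group and the cyano group still on C8.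

The saddle point and the minima on both sides are optimised at B3LYP-D3(BJ)/def2-SVP; each other level we name is a single point on those structures. Now we need an energy, and a convention for it: what follows is electronic energy at B3LYP-D3(BJ)/def2-SVP in the gas phase wherever nothing else is named, with each barrier counted from the separated molecules.

What do we want to know? How high is the barrier at the geometry's own level? What does the dispersion term do to it? And what does each change of level do to the number?

We take the shifts before the barriers. For the dispersion term, the calculation finds that at B3LYP-D3(BJ)/def2-SVP, in electronic energy, the D3(BJ) dispersion term lowers the barrier, counted from the separated molecules, by 6.1 kcal/mol. Next we change the functional and keep the basis set: going from B3LYP-D3(BJ)/def2-SVP to PBE0-D3(BJ)/def2-SVP//B3LYP-D3(BJ)/def2-SVP, in electronic energy in the gas phase, moves the barrier, counted from the separated molecules, by 0.6 kcal/mol, which counts as about the same. Then comes the same functional with the other basis set, where going from B3LYP-D3(BJ)/def2-SVP to PBE0-D3(BJ)/def2-TZVP//B3LYP-D3(BJ)/def2-SVP, in electronic energy in the gas phase, raises the barrier, counted from the separated molecules, by 2.1 kcal/mol. For the remaining level on our board, going from B3LYP-D3(BJ)/def2-SVP to ωB97X-D/def2-TZVP//B3LYP-D3(BJ)/def2-SVP, in electronic energy in the gas phase, raises the barrier, counted from the separated molecules, by 7.3 kcal/mol.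

Now we write the barriers themselves beside the ring, in that same order of levels. At the geometry's own level the computed result is a 13.2 kcal/mol barrier in electronic energy above the separated molecules at B3LYP-D3(BJ)/def2-SVP in the gas phase. With the dispersion term left out we have a 19.3 kcal/mol barrier in electronic energy above the separated molecules at B3LYP/def2-SVP//B3LYP-D3(BJ)/def2-SVP in the gas phase. The next line on the board is a 12.6 kcal/mol barrier in electronic energy above the separated molecules at PBE0-D3(BJ)/def2-SVP//B3LYP-D3(BJ)/def2-SVP in the gas phase. Under it we put a 15.4 kcal/mol barrier in electronic energy above the separated molecules at PBE0-D3(BJ)/def2-TZVP//B3LYP-D3(BJ)/def2-SVP in the gas phase. The list closes with a 20.5 kcal/mol barrier in electronic energy above the separated molecules at ωB97X-D/def2-TZVP//B3LYP-D3(BJ)/def2-SVP in the gas phase.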